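The forecaster reasoned from the drawn step `C[C:7](=[CH2:1])/[CH:5]=[CH:8]/C.C[C:3]#[C:4]C#N>>C[C:7]1=[CH:5][C@@H:8](C)[C:3](C)=[C:4](C#N)[CH2:1]1` that the cyano group on C4 would make C4 the electrophilic end of the alkyne, which is a mistake, as that group makes the far carbon, C3, the electrophilic end. The step drawn here, read from left to right, is a Diels-Alder reaction with an alkyne as the dienophile. Partner A is `[CH2:1]=[C:7](C)/[CH:5]=[CH:8]/C`, which bears C1, C5, C7 and C8, and partner B is `C[C:3]#[C:4]C#N`, which bears C3 and C4. As drawn, C1-C4 and C8-C3 form and close a six-membered ring. C7-C5 rises to a double bond, and C1-C7 and C5-C8 drop to single bonds. C4-C3, drawn triple in partner B, is a double bond in the product.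

The forecaster reasoned that the methyl groups on C7 and C8 would feed density toward the unsubstituted end C1. It expected C1 to be the most nucleophilic carbon of partner A. The forecaster took the methyl group on C3 to leave that carbon shielded and, mistakenly, comparatively rich, though C3 is in fact the electron-poor end of the alkyne. The forecaster concluded that C1 and C4 would interact most strongly. C1-C4 should be clearly shorter at the saddle point than C8-C3. The forecaster argued that two methyl-bearing carbons would have to approach each other at C8-C3, and that this bond would stay stretched. The barrier should be lowered by the polarization from the cyano group and by the donating methyl groups. The forecaster assumed that an alkyne would be a poorer partner than the corresponding alkene. The methyl contact at the C8-C3 end should add a little to the cost. Two new sigma bonds gained for one pi bond of the alkyne should release a large amount of energy. The forecaster reasoned that this release would put the transition state before the midpoint in geometry. The forecaster judged that the bonds would already be substantially formed there, so it concluded that the transition state would be central.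

In the optimised saddle point the reacting atoms form a ring of six atoms, and the new bond at the methylene end shows C1-C4 at 2.29 Å at the transition state. The forecast of 2.15 Å for C1-C4 was 0.14 Å too short, which counts as a hit. At the methyl-bearing end the calculation has C8-C3 at 2.32 Å. The forecast of 2.45 Å for C8-C3 was 0.13 Å too long, which counts as a hit. C1-C4 at the transition state, 2.29 Å, and C8-C3, 2.32 Å, are about the same. The two lengths are closer than the forecaster expected in guessing that C1-C4 would be clearly shorter. The product has C1-C4 at 1.51 Å at the product end of the path and C8-C3 at 1.51 Å.

Turning to energies, unless the sentence names something else, read every energy as electronic energy at ωB97M-V/def2-TZVP on geometries from B3LYP-D3(BJ)/def2-SVP in the gas phase and every barrier as measured from the separated molecules. A first figure for the climb is a barrier of 18.8 kcal/mol in electronic energy above the separated molecules at B3LYP-D3(BJ)/def2-SVP in the gas phase. The second figure is a barrier of 24.0 kcal/mol in electronic energy above the separated molecules at ωB97M-V/def2-TZVP//B3LYP-D3(BJ)/def2-SVP in the gas phase. The blind forecast of 21.0 kcal/mol for the barrier in electronic energy above the separated molecules at ωB97M-V/def2-TZVP//B3LYP-D3(BJ)/def2-SVP in the gas phase was 3.0 kcal/mol too low. Beyond the saddle point the step delivers a reaction energy that comes to -62.9 kcal/mol in electronic energy between the separate, relaxed molecules of the two sides at ωB97M-V/def2-TZVP//B3LYP-D3(BJ)/def2-SVP in the gas phase.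

What does reaching the saddle point cost each partner? The electronic distortion energy of partner A at B3LYP-D3(BJ)/def2-SVP in the gas phase, 16.1 kcal/mol, is smaller than that of partner B, 17.7 kcal/mol. Against that stands an electronic interaction energy of -15.1 kcal/mol between the two distorted partners at the transition state at B3LYP-D3(BJ)/def2-SVP in the gas phase. For the frontier orbitals, the gap from the HOMO of partner A to the LUMO of partner B at B3LYP-D3(BJ)/def2-SVP, 4.9 eV, is smaller than the gap from the HOMO of partner B to the LUMO of partner A at B3LYP-D3(BJ)/def2-SVP, 7.4 eV.

Charges are IAO charges and bond orders are Wiberg bond orders in the IAO basis, at B3LYP-D3(BJ)/def2-SVP. In the electron count, partner A has given up 0.15 e of charge at the transition state, and partner B has taken up 0.15 e of charge at the transition state. The new bonds show a bond order of 0.28 for C1-C4 at the transition state and a bond order of 0.29 for C8-C3. The carbon framework of partner A has a bond order of 1.30 for C7-C5, a bond order of 1.54 for C1-C7 and a bond order of 1.54 for C5-C8. Between the alkyne carbons stands a bond order of 2.31 for C4-C3. C1-C4 has covered 28% of the way to its product bond order, and C8-C3 has covered 29% of the way to its product bond order. On average the two forming bonds stand at 28% of their change in bond order. Along the path the bonds change in one stage. The blind forecast that the transition state would be central does not hold: this is an early transition state.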